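`C(N(C(=O)CCCC(O)=O)c1n[nH]c(-c2occc2)[c:7]1)[CH:3]=[CH2:1]`

Start with C3-C7 and C1-C3 in the reaction as drawn: `C(N(C(=O)CCCC(O)=O)c1n[nH]c(-c2occc2)[c:7]1)[CH:3]=[CH2:1]>>C(CCC(=O)O)C(=O)N1C[C@@H:3]([c:7]2c(-c3ccco3)[nH]nc12)[CH2:1]`. C3-C7 forms. C1-C3 becomes single.

What sits on the reacting atoms? C7 is the carbon of the pyrazole ring that carries the radical, drawn between the ring carbon bearing the furan ring and the ring carbon bearing the amide nitrogen. C3 is the inner carbon of the allyl group on that nitrogen, and C1 is the terminal methylene of the same group. The nitrogen also carries an acyl chain that finishes in a carboxylic acid group. What happens here is a closure of a five-membered ring by an aryl radical at an allyl group. In the product the radical is drawn on C1, outside the new ring, and C3 is a stereocentre.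

What do the two bonds look like at the transition state? How far apart are C3 and C7 there, and how much has C1-C3 stretched? The computation finds C3-C7 measuring 2.31 Å at the saddle point and C1-C3 at 1.35 Å in the transition state. Beside these stand C1-C3 at 1.32 Å at the reactant end and C1-C3 at 1.49 Å at the end of the path. The ring closure itself shows up as C3-C7 at 1.51 Å at the product end of the path.

For the energies that come next, the scale is gas-phase electronic energy, from the starting minimum. The neural network potential OrbMol v2 provided the geometries and energies.

How high is the barrier to this closure? The calculation returns a 2.6 kcal/mol barrier. The path began from one starting conformer.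

And where does the step finish? The closure comes with a reaction energy of -35.9 kcal/mol between the minima at either end. The potential was fitted to ωB97M-V in def2-TZVPD.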